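Notes on one saddle point, for later use. As drawn: `CO[B:5](OC)[CH2:1]/[CH:9]=[CH:6]/Cl.FC(F)C[CH:3]=[O:8]>>CO[B:5](OC)[O:8][C@H:3](CC(F)F)[C@H:6](Cl)[CH:9]=[CH2:1]`. B5 carries two methoxy groups and the methylene carbon C1. C1 is joined to C9, C9 is double-bonded to C6, and C6 carries the chlorine. On the aldehyde side, C3 is double-bonded to O8 and carries a chain that ends in a difluoromethyl group. Two bonds must form, C6-C3 and B5-O8, and C1-B5 breaks. C9-C1 rises to a double bond, while C6-C9 and O8-C3 each drop to a single bond. As drawn, from left to right, this step is an allylboration of an aldehyde.

At the saddle point the reacting atoms form a ring of six atoms, a boat. The saddle point and the minima on both sides were optimised at B3LYP-D3(BJ)/def2-SVP, and every other level below is a single point on those geometries. How high is the barrier? What does the reaction energy come to? How far do both numbers differ from level to level?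

Barriers are counted from the separated molecules; unless something else is named they are given in electronic energy, in the gas phase, at B3LYP-D3(BJ)/def2-SVP. The calculation finds a barrier of 2.9 kcal/mol in electronic energy above the separated molecules at B3LYP-D3(BJ)/def2-SVP in the gas phase. For the whole step, there is a reaction energy in electronic energy between the separate, relaxed molecules of the two sides at B3LYP-D3(BJ)/def2-SVP in the gas phase that comes to -48.5 kcal/mol.

Now the single points, one functional after another. The first of them has a barrier of 13.0 kcal/mol in electronic energy above the separated molecules at B3LYP/def2-SVP//B3LYP-D3(BJ)/def2-SVP in the gas phase. The two sides are separated by a reaction energy in electronic energy between the separate, relaxed molecules of the two sides at B3LYP/def2-SVP//B3LYP-D3(BJ)/def2-SVP in the gas phase that comes to -41.9 kcal/mol. Set against B3LYP-D3(BJ)/def2-SVP, B3LYP/def2-SVP//B3LYP-D3(BJ)/def2-SVP raises the barrier, counted from the separated molecules, by 10.1 kcal/mol, both in electronic energy in the gas phase.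

Next comes a pair of levels, one basis set at a time. The first of these has a barrier of 5.1 kcal/mol in electronic energy above the separated molecules at M06-2X/6-31G(d)//B3LYP-D3(BJ)/def2-SVP in the gas phase. Its count for the whole step is a reaction energy in electronic energy between the separate, relaxed molecules of the two sides at M06-2X/6-31G(d)//B3LYP-D3(BJ)/def2-SVP in the gas phase that comes to -51.2 kcal/mol. Set against B3LYP-D3(BJ)/def2-SVP, M06-2X/6-31G(d)//B3LYP-D3(BJ)/def2-SVP raises the barrier, counted from the separated molecules, by 2.2 kcal/mol, both in electronic energy in the gas phase. Moving to the second, the step shows a barrier of 8.7 kcal/mol in electronic energy above the separated molecules at M06-2X/6-311+G(d,p)//B3LYP-D3(BJ)/def2-SVP in the gas phase. Beside it stands a reaction energy in electronic energy between the separate, relaxed molecules of the two sides at M06-2X/6-311+G(d,p)//B3LYP-D3(BJ)/def2-SVP in the gas phase that comes to -48.9 kcal/mol. Set against B3LYP-D3(BJ)/def2-SVP, M06-2X/6-311+G(d,p)//B3LYP-D3(BJ)/def2-SVP raises the barrier, counted from the separated molecules, by 5.8 kcal/mol, both in electronic energy in the gas phase.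

One pair of levels remains. The first yields a barrier of 14.3 kcal/mol in electronic energy above the separated molecules at ωB97X-D/6-311+G(d,p)//B3LYP-D3(BJ)/def2-SVP in the gas phase. For the whole step, it yields a reaction energy in electronic energy between the separate, relaxed molecules of the two sides at ωB97X-D/6-311+G(d,p)//B3LYP-D3(BJ)/def2-SVP in the gas phase that comes to -43.6 kcal/mol. Set against B3LYP-D3(BJ)/def2-SVP, ωB97X-D/6-311+G(d,p)//B3LYP-D3(BJ)/def2-SVP raises the barrier, counted from the separated molecules, by 11.4 kcal/mol, both in electronic energy in the gas phase. The second yields a barrier of 15.2 kcal/mol in electronic energy above the separated molecules at ωB97X-D/def2-TZVP//B3LYP-D3(BJ)/def2-SVP in the gas phase. Its partner number is a reaction energy in electronic energy between the separate, relaxed molecules of the two sides at ωB97X-D/def2-TZVP//B3LYP-D3(BJ)/def2-SVP in the gas phase that comes to -42.6 kcal/mol. Set against B3LYP-D3(BJ)/def2-SVP, ωB97X-D/def2-TZVP//B3LYP-D3(BJ)/def2-SVP raises the barrier, counted from the separated molecules, by 12.3 kcal/mol, both in electronic energy in the gas phase.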